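What happens to this ether when it rearranges, and how high is the barrier?

Start with the groups on the reacting atoms in `O=C[C:3]#[C:4][CH2:6][O:9][CH:1]=[CH2:8]>>O=C[C:3]([CH2:8][CH:1]=[O:9])=[C:4]=[CH2:6]`. C3 and C4 are the two ends of a carbon-carbon triple bond, and C3 carries a formyl group. C4 carries the methylene carbon C6, and C6 is bonded to the ether oxygen O9. O9 in turn holds C1, the inner carbon of a vinyl group, whose terminal methylene carbon is C8. So one open chain runs through C3, C4, C6, O9, C1 and C8, and its two end atoms, C3 and C8, share no bond in the reactant.

Now read the right-hand side. C3 keeps the formyl group and also carries C8. C8 is now a methylene carbon next to C1, and C1 is an aldehyde carbon with O9 as its oxygen. C6 has become a terminal methylene carbon doubly bonded to C4, and C4 is doubly bonded to C3, so C3, C4 and C6 make up an allene. Both sides have the same atoms, so the two structures are isomers.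

Walk along the chain from C8 and the changes alternate. C8-C3 forms, C8-C1 drops to a single bond, C1-O9 rises to a double bond, O9-C6 breaks, C6-C4 rises to a double bond, and C4-C3 drops to a double bond. At the transition state the reacting atoms form a ring of six atoms: C3, C4, C6, O9, C1 and C8. The vinyl ether end turns into a second aldehyde, the triple bond turns into the allene, and the original formyl group rides along on C3.

How high is the barrier to all of this?

Energies are electronic, at B3LYP-D3(BJ)/def2-SVP; the barrier is counted from the minimum at the reactant end of the path; each number in a solvent rests on single points at the gas-phase geometries and is set against the gas phase; 0.5 kcal/mol or less counts as about the same. The calculation gives a barrier of 21.9 kcal/mol in the gas phase. In acetonitrile the conductor-like model raises the barrier by 0.4 kcal/mol and SMD lowers it by 0.1 kcal/mol: both count as about the same as in the gas phase. In toluene the conductor-like model raises the barrier by 0.2 kcal/mol and SMD lowers it by 0.2 kcal/mol: both count as about the same as in the gas phase. In the conductor-like model the barrier comes out about the same in acetonitrile and in toluene: 0.2 kcal/mol apart. Charges are IAO charges. As drawn, the labelled atoms are C1, C3, C4, C6, C8 and O9, and the bonds that change at them are C8-C3, O9-C6, C1-O9, C6-C4, C8-C1 and C4-C3. The labelled atoms bear 0.15 e more charge, whatever its sign, at the transition state than at the reactant end of the path. Of every 100 steps computed alike whose labelled atoms bear over 0.10 e more charge, signs aside, at the transition state, acetonitrile in the conductor-like model lowers the barrier in 64, leaves it about the same in 21 and raises it in 15: this step is one of the 21 with about the same barrier; in SMD acetonitrile leaves this step's barrier about the same.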